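`C[CH2:9][OH:4].c1ccc([C:8](c2ccoc2)=[O:6])cc1`

How high is the barrier of the step below at each of the levels of theory available, and what does each change of level do to that number?

C9 carries a methyl group, the hydrogen H9 and the oxygen O4, and O4 carries the hydrogen H4. C8 is a carbonyl carbon, double-bonded to O6, with a phenyl ring and a furan ring on it. The furan ring is joined through a carbon that is not next to its oxygen. Neither C8 nor O6 carries a hydrogen. The step is drawn as `C[CH2:9][OH:4].c1ccc([C:8](c2ccoc2)=[O:6])cc1>>C[CH:9]=[O:4].c1ccc([C@H:8](c2ccoc2)[OH:6])cc1`. As drawn, from left to right, this step is an uncatalysed transfer of two hydrogens from an alcohol to a carbonyl group.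

Read from the two sides of the drawing, H9 passes from C9 to C8, and H4 passes from O4 to O6. H9-C9 and O4-H4 break, while H9-C8 and H4-O6 form. C9-O4 gains double-bond character, and C8-O6 drops to a single bond. On the right-hand side, C9 is the carbonyl carbon of an aldehyde, and C8 carries the former H9 and O6 beside its phenyl and furan rings.

The saddle point of this step and the minima on both sides were optimised at B3LYP-D3(BJ)/def2-SVP. M06-2X/6-31G(d) and M06-2X/def2-TZVP are single points on those geometries. Two questions are open. What does going from the geometry's own level to each single-point level do to the barrier? And how high is the barrier at each of the three levels? The setting, unless another is named: electronic energy, B3LYP-D3(BJ)/def2-SVP, the gas phase, with a barrier measured from the separated molecules.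

The shifts come first, in the order just named. With B3LYP-D3(BJ)/def2-SVP as the reference, M06-2X/6-31G(d)//B3LYP-D3(BJ)/def2-SVP gives a barrier, counted from the separated molecules, that is 6.6 kcal/mol higher, in electronic energy in the gas phase. With B3LYP-D3(BJ)/def2-SVP as the reference, M06-2X/def2-TZVP//B3LYP-D3(BJ)/def2-SVP gives a barrier, counted from the separated molecules, that is 7.3 kcal/mol higher, in electronic energy in the gas phase.

As for the barriers themselves, on the geometries optimised at B3LYP-D3(BJ)/def2-SVP, the saddle point's and those of the minima on both sides, the barrier in electronic energy above the separated molecules in the gas phase comes to 23.3 kcal/mol at B3LYP-D3(BJ)/def2-SVP, 29.9 kcal/mol at M06-2X/6-31G(d) and 30.6 kcal/mol at M06-2X/def2-TZVP.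

A last question concerns the two sides of the step: what energy lies between the separated molecules on the left and those on the right? The geometry's own level assigns a 7.6 kcal/mol reaction energy between the separate, relaxed molecules of the two sides, in electronic energy at B3LYP-D3(BJ)/def2-SVP in the gas phase. The single-point levels come to a 7.6 kcal/mol reaction energy between the separate, relaxed molecules of the two sides, in electronic energy at M06-2X/6-31G(d)//B3LYP-D3(BJ)/def2-SVP in the gas phase and a 6.4 kcal/mol reaction energy between the separate, relaxed molecules of the two sides, in electronic energy at M06-2X/def2-TZVP//B3LYP-D3(BJ)/def2-SVP in the gas phase.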